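The ring of atoms in which the bonds change lies inside this reaction: `C=[C:9]1C[CH:5]=[C:7](C)[N:6]1C>>C=[C:9]1C[CH:5]1/[C:7](C)=[N:6]/C`. This step is classed by the bonds that change in it: a carbon-carbon bond forms, a carbon-nitrogen bond breaks, a carbon-nitrogen single bond becomes a double bond and a carbon-carbon double bond becomes a single bond; the other members are steps that start from one molecule, taken from two public data sets and computed anew, that share this pattern. For the class it counts which bonds change and which of them share an atom, nothing else in the molecule; no member has more than 10 non-hydrogen atoms.

What does the reactant hold? It is a single molecule with a five-membered ring of one nitrogen and four carbons. N6 stands in that ring between C9 and C7 and bears a methyl group. C9 carries an exocyclic methylene group, and a ring methylene group joins it to C5. C5 bears one hydrogen and is joined by a double bond to C7, which bears a methyl group.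

Which atoms react? They are C9, C5, C7 and N6, and at the saddle point they form a ring of four atoms.

Which bonds change among them? C9-C5 forms, a new bond across the five-membered ring. N6-C9 breaks, and that ring opens at the nitrogen. N6-C7 rises to a double bond, and C7-C5 drops to a single bond.

What is new in the product? It has a three-membered ring of C9, C5 and the methylene carbon between them. C9 bears the exocyclic methylene group on that ring, and C5 bears its hydrogen and, outside the ring, an imine group through C7. N6 is now bonded to C7 and its methyl group.

In this class one molecule passes through the saddle point; its barriers here are measured from the minimum at the reactant end of the path, at B3LYP-D3(BJ)/def2-SVP, on that level's own geometries and harmonic frequencies, the gas ideal at 1 atm, 298.15 K. A free energy of activation holds more than the electronic barrier: the changes in zero-point energy and thermal enthalpy, and the entropy change times minus the temperature. This step has an electronic barrier of 86.4 kcal/mol; in free energy it stands at 81.9 kcal/mol: a correction of -4.5 kcal/mol. -1.3 kcal/mol is the entropy term by itself: translation and nearly all rotation of the single molecule carry through to the saddle point unchanged. The class is counted over 194 steps: their median correction is -1.7 kcal/mol, and four in five of them fall between -3.4 kcal/mol and -0.6 kcal/mol; the step told here lies under that range. The rule to carry over: electronic barrier less 1.7 kcal/mol gives the barrier in free energy, within 1.7 kcal/mol for at least four in five counted steps. Applied here the rule yields 84.7 kcal/mol, the calculation 81.9 kcal/mol; that leaves 2.8 kcal/mol, which is outside the margin.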